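`Br[C:8](COC/[CH:4]=[CH:7]/[CH:1]=[CH2:6])=[CH2:5]`

You have two new bonds to make in this step, C6-C5 and C4-C8, and here is the reaction that has to make them: `Br[C:8](COC/[CH:4]=[CH:7]/[CH:1]=[CH2:6])=[CH2:5]>>Br[C@:8]12COC[C@H:4]1[CH:7]=[CH:1][CH2:6][CH2:5]2`.

As drawn, from left to right, this step is an intramolecular Diels-Alder reaction.

Read the reactant along its chain with me. C8 carries the bromine and is doubly bonded to C5, a methylene end. From C8 a short tether runs through a methylene carbon, the oxygen and a second methylene carbon to C4. C4 is doubly bonded to C7, C7 is singly bonded to C1, and C1 is doubly bonded to C6, which is the second methylene end. You can now see what the two new bonds do: they tie the two ends of the run C4, C7, C1, C6 to the two carbons C8 and C5.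

As drawn, no bond breaks. Count the carbon-carbon double bonds and you find three in the reactant and one in the product. C6-C1, C7-C4 and C5-C8 each drop to a single bond, and C1-C7 rises to a double bond. The bromine stays on C8, and the oxygen stays between its two methylene carbons. The product, `Br[C@@]12CCC=C[C@@H]1COC2`, holds a six-membered ring of carbons fused to a five-membered ring that contains the oxygen.

Two conventions now, and please keep them in mind. The setting, unless another is named: electronic energy, B3LYP-D3(BJ)/def2-SVP, the gas phase, with a barrier measured from the minimum at the reactant end of the path. Also, by bond order is meant the Wiberg bond order in the IAO basis, by charge the IAO charge.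

So what do C6-C5 and C4-C8 look like near the start of the stretch? At 1% of the stretch of the path in which the bonds change, the electronic energy at B3LYP-D3(BJ)/def2-SVP in the gas phase is 7.3 kcal/mol above the minimum at the reactant end of the path, with C6-C5 at 2.67 Å (bond order 0.07), C4-C8 at 2.69 Å (0.05).

How high does the path go? The climb comes out as a 16.8 kcal/mol barrier at B3LYP-D3(BJ)/def2-SVP in the gas phase, in electronic energy, above the minimum at the reactant end of the path. Right beside it stands a 21.4 kcal/mol barrier at ωB97M-V/def2-TZVP//B3LYP-D3(BJ)/def2-SVP in the gas phase, in electronic energy, above the minimum at the reactant end of the path.

Where does the transition state lie? Early or late is judged here by the bond orders: on average the two forming bonds have come 35% of their way at the transition state (early under 40%, late over 60%), which makes it early; the place on the way, in per cent of the stretch, is a second measure.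

Along the path the bonds change in one stage. The ring fusion at C4-C8 is cis at the saddle point.

And what do you find at C6-C5 and C4-C8 further along the path? At 49% of the stretch of the path in which the bonds change, the electronic energy at B3LYP-D3(BJ)/def2-SVP in the gas phase is 16.0 kcal/mol above the minimum at the reactant end of the path, with C6-C5 at 2.09 Å (bond order 0.53), C4-C8 at 2.28 Å (0.38).

The point at 49% of that stretch is not the path's end: its energy stands 57.9 kcal/mol above the minimum at the product end of the path. For the whole step, the calculation gives a reaction energy of -41.9 kcal/mol at B3LYP-D3(BJ)/def2-SVP in the gas phase, in electronic energy, between the minima at the two ends of the path.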